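The bonds that have to be made and broken carry their atom labels in the reaction as drawn: `C[C:10]1=[C:2](Br)[C@@H:3]2[C:4](=O)[O:11][C@H:8]1[C:6](C(F)(F)F)=[CH:1]2>>O=[C:4]=[O:11].C[c:10]1[cH:8][c:6](C(F)(F)F)[cH:1][cH:3][c:2]1Br`. As drawn, from left to right, this step is a retro-Diels-Alder loss of carbon dioxide from the bicyclic adduct of a 2-pyrone and an alkyne.

Two bonds break, C3-C4 and C8-O11, and the drawing joins no pair of atoms on the right that stand unbonded on the left. The reactant, `C[C:10]1=[C:2](Br)[C@H:3]2[CH:1]=[C:6](C(F)(F)F)[C@@H:8]1[O:11][C:4]2=O`, is one bridged lactone with C3 and C8 as its bridgehead carbons. C4 is the carbonyl carbon of the lactone, and O11 is its ring oxygen. Two molecules stand on the product side. One is `O=[C:4]=[O:11]`, carbon dioxide, built from C4, O11 and the carbonyl oxygen of the lactone. O11-C4, a single bond on the left, rises to a double bond. The other is `C[c:10]1[cH:8][c:6](C(F)(F)F)[cH:1][cH:3][c:2]1Br`, a substituted benzene, and its ring atoms are C1, C2, C3, C6, C8 and C10. C3-C1, C3-C2, C6-C8 and C8-C10, drawn single on the left, gain double-bond character. C1-C6 and C2-C10, drawn double on the left, become bonds of the benzene ring. The broken bond at C3 lies one atom from the bromine on C2. The broken bond at C8 lies one atom from the methyl group on C10 and one atom from the trifluoromethyl group on C6. C3, C8 and C1 each carry one hydrogen, on the left and on the right.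

Throughout this class one molecule becomes two; the geometries, the harmonic frequencies and the energies all come from one level, B3LYP-D3(BJ)/def2-SVP in the gas phase; the two reaction energies told here are taken between the separate, relaxed molecules of the two sides, as the product side's energy less the reactant side's. The correction of this step is -2.4 kcal/mol: its reaction energy is -46.2 kcal/mol in electronic energy and -48.6 kcal/mol with zero-point energy. Zero-point energy is what vibrations hold even at absolute zero; two molecules made from one have fewer vibrations together than the one had. For the 8,144 computed steps of whatever class in which one molecule becomes two, the largest with 24 non-hydrogen atoms, the middle one of the corrections is -3.8 kcal/mol; four in five stay between -5.0 kcal/mol and -2.4 kcal/mol; for any such step of a class not counted here: take 3.8 kcal/mol off its electronic reaction energy; margin 1.4 kcal/mol. Set apart as this class, 367 counted steps show a median correction of -2.1 kcal/mol, with -2.4 kcal/mol to -1.6 kcal/mol for four in five; the step told here stands at the lower end of that range. The finer rule puts the reaction energy with zero-point energy of a further step of the class at its electronic reaction energy less 2.1 kcal/mol, margin 0.5 kcal/mol, as far as that range reaches from the median; it is the correction's spread that the margin measures: how accurate the reaction energy is at this level is another matter. For this step the coarser estimate is -50.0 kcal/mol, the computed value -48.6 kcal/mol: 1.4 kcal/mol away, inside the coarser rule's margin of 1.4 kcal/mol. The class's rule yields -46.2 kcal/mol less 2.1 kcal/mol, that is -48.3 kcal/mol, and leaves 0.3 kcal/mol to the computed -48.6 kcal/mol: inside the class's margin of 0.5 kcal/mol; of the two the class's rule lands nearer.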